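In the reactant `C/[C:8](O)=[N:3]/[C@H:5](C)[OH:7]`, C5 carries a hydrogen, a methyl group, the hydroxyl oxygen O7 and the nitrogen N3. That nitrogen is drawn with a double bond to C8, and C8 bears a methyl group and a hydroxyl group of its own. In the product `C[C:8](O)(/[N:3]=[CH:5]\C)[OH:7]`, O7 stands on C8, which now holds two hydroxyl groups, a methyl group and N3. Setting the two drawings side by side gives the list of changes. C8-O7 forms. C5-O7 breaks. C8-N3 drops to a single bond, and C5-N3 rises to a double bond. No hydrogen changes its place, so the hydroxyl group is handed over whole between two carbons that share one nitrogen. The four reacting atoms C8, N3, C5 and O7 form a ring of four atoms at the transition state.

What would one expect from the drawings alone? The forecaster pictured O7 as a bridging hydroxide partly bonded to both carbons, with positive charge expected to spread over N3 and the two carbons. The forecaster reasoned that the nitrogen lone pair would push into C5-N3 and give C5 iminium character, which the methyl group on C5 should support. The forecaster thought that C8 would offer the incoming oxygen only a partial bond in a cramped four-membered ring. It reasoned that the departing side should therefore have the greater stabilisation, so that C5-O7 would be further advanced and somewhat longer than C8-O7. The forecaster judged that the two sides should be close in stability, so that the barrier would be set by the four-centred arrangement and its charge separation.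

The geometry of the saddle point comes next: C8-O7 at the transition state, 2.05 Å, and C5-O7, 2.05 Å, are about the same. For the forming bond, the blind forecast of 1.95 Å for C8-O7 at the transition state came out 0.10 Å too short, which counts as a hit. For the breaking bond, the forecast of 2.10 Å for C5-O7 came out 0.05 Å too long, which counts as a hit.

Distances alone do not say how much bonding is left, and for that a convention is needed: the bond orders are of Wiberg's kind, in the IAO basis and the charges are IAO charges, at B3LYP-D3(BJ)/def2-SVP on the data set's geometries. The calculation gives a bond order of 0.37 for C8-O7 at the transition state and a bond order of 0.40 for C5-O7. On how far each has come: C8-O7 has made 38% of its change in bond order, and C5-O7 has made 60% of its change in bond order. The blind forecast that C5-O7 would be further along than C8-O7 at the transition state has the numbers leaning in its favour: the changes in bond order put C5-O7 ahead, though it does not lead by enough on every measure for a firm call. The two bonds to nitrogen show a bond order of 1.30 for C8-N3 at the transition state and a bond order of 1.41 for C5-N3. How is the charge distributed in the four-membered ring? The calculation finds a charge of -0.70 e on O7, beside a charge of 0.49 e on C8 and a charge of 0.20 e on C5. As to where the saddle point stands between the two sides, the two forming and breaking bonds have made 49% of their change in bond order on average, and this is a central transition state.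

There remains the question of how high the barrier is. For the energies, the level is B3LYP-D3/TZVP in the gas phase and the energies are given in electronic energy, unless something else is named; a barrier is counted from the reactant as the data set optimised it on its own. The energies are the RGD1 data set's own, at B3LYP-D3/TZVP; the set assigned the saddle point to this reaction with a trained classifier and reports no path followed from it at a DFT level; bond orders and charges are ours, at B3LYP-D3(BJ)/def2-SVP on the data set's geometries. The calculation gives a barrier of 59.9 kcal/mol in electronic energy at B3LYP-D3/TZVP in the gas phase (above the reactant as the data set optimised it on its own). On this number, the blind forecast of 42.0 kcal/mol for the barrier in electronic energy at B3LYP-D3/TZVP in the gas phase (above the reactant as the data set optimised it on its own) came out 17.9 kcal/mol too low. Comparing the two sides, the calculation gives a reaction energy of 0.4 kcal/mol in electronic energy at B3LYP-D3/TZVP in the gas phase (between the molecules of the two sides, each as the data set optimised it on its own). For the back reaction the calculation gives a reverse barrier of 59.4 kcal/mol in electronic energy at B3LYP-D3/TZVP in the gas phase (above the product as the data set optimised it on its own).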